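The drawing `C[C:9]([C-:7](C#N)[N+:3](c1cccc(Cl)c1)=[CH2:2])=[O:1]>>C[C:9]1=[C:7](C#N)[N:3](c2cccc(Cl)c2)[CH2:2][O:1]1` puts a methylene end, C2, on the formally positive N3, which also bears a meta-chlorophenyl ring. N3 is bonded to the formally negative C7, and C7 carries the cyano group and the acetyl carbon C9, whose oxygen is O1. As drawn, from left to right, this step is a ring closure of an acyl azomethine ylide to a 4-oxazoline. The product `C[C:9]1=[C:7](C#N)[N:3](c2cccc(Cl)c2)[CH2:2][O:1]1` holds a five-membered ring. C2-O1 forms and closes that ring. In the same step N3-C2 drops to a single bond, C9-O1 drops to a single bond and C7-C9 rises to a double bond.

For what comes next, the bond orders are of Wiberg's kind, in the IAO basis and the charges are IAO charges, at B3LYP-D3(BJ)/def2-SVP. How far has the new bond come at the saddle point, how far have the three others changed there, and where between reactant and product does that point lie? The optimised saddle point shows C2-O1 measuring 2.08 Å at the transition state, set against C2-O1 measuring 1.43 Å at the product end of the path. Its bonding comes to a C2-O1 bond order of 0.34 at the transition state, and C2-O1 stands at 29% of its change in bond order. The three ring bonds carry a C7-C9 bond order of 1.31, an N3-C2 bond order of 1.43 and a C9-O1 bond order of 1.48. This is an early transition state, and the path runs in one stage.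

Which of the two closing atoms shifts in charge? C2 carries a charge of -0.19 e on C2 at the reactant end of the path, then a charge of -0.03 e on C2 at the transition state. O1 carries a charge of -0.47 e on O1 at the reactant end of the path, then a charge of -0.44 e on O1 at the transition state.

How high is the climb to this point? Unless something else is named, barriers are counted from the reactant at its lowest located minimum and given in free energy (low modes after Grimme, 1 atm), in the gas phase, at ωB97M-V/def2-TZVP//B3LYP-D3(BJ)/def2-SVP. The calculation gives a barrier of 5.6 kcal/mol in free energy (low modes after Grimme, 1 atm) above the reactant at its lowest located minimum at ωB97M-V/def2-TZVP//B3LYP-D3(BJ)/def2-SVP in the gas phase. Does a continuum medium move that barrier? At B3LYP-D3(BJ)/def2-SVP, in electronic energy, the SMD (solvation model based on density) continuum model of acetonitrile in place of the gas phase moves the barrier, counted from the reactant at its lowest located minimum, by 0.5 kcal/mol: the two values count as about the same. The step ends with a -11.4 kcal/mol reaction energy in free energy (low modes after Grimme, 1 atm) between the reactant and the product, each at its lowest located minimum at ωB97M-V/def2-TZVP//B3LYP-D3(BJ)/def2-SVP in the gas phase.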